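Which end of the alkyne does the nitrone oxygen bond to?

Start with the molecules as drawn. The nitrone is `C1CC1[N+:2](=[CH2:5])[O-:4]`: N2 carries a cyclopropyl ring and stands between O4 and C5, and C5 carries two hydrogens. The alkyne is `c1coc([C:6]#[CH:1])n1`: C6 bears the oxazole ring and C1 bears one hydrogen. Any reacting pair must therefore choose an orientation, and two are open.

In `C1CC1[N+:2](=[CH2:5])[O-:4].c1coc([C:6]#[CH:1])n1>>c1coc([C:6]2=[CH:1][O:4][N:2](C3CC3)[CH2:5]2)n1`, C5-C6 and O4-C1 form, and the product is the five-membered ring `[CH:1]1=[C:6](c2ncco2)[CH2:5][N:2](C2CC2)[O:4]1`. This is the substituted carbon at carbon path, named for the partner that C6 receives. In `C1CC1[N+:2](=[CH2:5])[O-:4].c1coc([C:6]#[CH:1])n1>>c1coc([C:6]2=[CH:1][CH2:5][N:2](C3CC3)[O:4]2)n1`, C5-C1 and O4-C6 form, and the five-membered ring is `C1=C(c2ncco2)ON(C2CC2)C1`. This is the substituted carbon at oxygen path.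

The forecaster reasoned that the oxazole ring would be better tolerated beside the unsubstituted O4 than beside C5. The forecaster thought that the bond from C5 would form ahead of the bond from O4 and that positive character would collect on the alkyne carbon left to bond to oxygen. In the forecaster's view the oxazole ring should stabilize such character on C6 better than a hydrogen could on C1. The forecaster judged that both arguments would favour joining C5 to C1 and O4 to C6. The forecaster expected that the substituted carbon at oxygen path would have the lower barrier, by a gap it was ready to estimate.

For the energies from here on, the level is ωB97M-V/def2-TZVP//B3LYP-D3(BJ)/def2-SVP in the gas phase, the energies are given in electronic energy and a barrier is counted from the separated molecules, unless something else is named. Concerning the two barriers, the blind forecast that the substituted carbon at oxygen path would have the lower barrier does not hold: the barrier in electronic energy above the separated molecules at ωB97M-V/def2-TZVP//B3LYP-D3(BJ)/def2-SVP in the gas phase on the substituted carbon at oxygen path, 11.5 kcal/mol, is higher than that on the substituted carbon at carbon path, 10.4 kcal/mol. The blind forecast of 2.0 kcal/mol for the gap by which the substituted carbon at oxygen path would lie below the other, both barriers taken in electronic energy above the separated molecules at ωB97M-V/def2-TZVP//B3LYP-D3(BJ)/def2-SVP in the gas phase, came out 3.1 kcal/mol too large.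

Now follow each path to its transition state. Throughout, charges are IAO charges and bond orders are Wiberg bond orders in the IAO basis, at B3LYP-D3(BJ)/def2-SVP. Take the pair of new bonds C5-C6 and O4-C1. C5-C6 has covered 30% of the way to its product bond order at the transition state of the substituted carbon at carbon path, and O4-C1 has covered 29% of the way to its product bond order. C5-C6 and O4-C1 are about equally far along at the transition state of the substituted carbon at carbon path.

The other pair of new bonds is C5-C1 and O4-C6. C5-C1 has covered 41% of the way to its product bond order at the transition state of the substituted carbon at oxygen path, and O4-C6 has covered 18% of the way to its product bond order. C5-C1 is further along than O4-C6 at the transition state of the substituted carbon at oxygen path. As for the place of the saddle point along each path, the transition state is early in both paths.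

For the nitrone atoms, the two paths are about the same in the charge on C5 and the charge on O4, all at the transition state. Turn to the alkyne carbons. The calculation has C6 with a charge of -0.13 e at the transition state of the substituted carbon at carbon path and C1 with a charge of -0.11 e. Beside them stand C1 with a charge of -0.19 e at the transition state of the substituted carbon at oxygen path and C6 with a charge of -0.03 e.

The two products come next: the reaction energy in electronic energy between the separate, relaxed molecules of the two sides at ωB97M-V/def2-TZVP//B3LYP-D3(BJ)/def2-SVP in the gas phase on the substituted carbon at oxygen path, -53.5 kcal/mol, is higher than that on the substituted carbon at carbon path, -57.5 kcal/mol.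

Back to your question and the two barriers. The substituted carbon at carbon path is favoured over the substituted carbon at oxygen path, of the paths computed, and the barrier in electronic energy above the separated molecules at ωB97M-V/def2-TZVP//B3LYP-D3(BJ)/def2-SVP in the gas phase of the substituted carbon at carbon path lies 1.1 kcal/mol below that of the substituted carbon at oxygen path. Not all of the levels tried name the same winner. For the other level in the calculation, the barrier in electronic energy above the separated molecules at B3LYP-D3(BJ)/def2-SVP in the gas phase on the substituted carbon at carbon path, 6.5 kcal/mol, is higher than that on the substituted carbon at oxygen path, 4.5 kcal/mol.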